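Which bonds have to be made and broken in `C[C-:2](C)[NH+:7]=[CH2:3].C[CH2:1]O>>C[C:2](C)([NH:7][CH3:3])[CH:1](C)O`, with C2-C1 and C3-H1 made and C1-H1 broken, and what does the calculation give for the barrier of this step? The bonds that change in this step: a carbon-carbon bond forms, a carbon-hydrogen bond forms, a carbon-hydrogen bond breaks and a carbon-nitrogen double bond becomes a single bond; the members of its class, steps that start from two molecules, drawn from a public data set and recomputed here, share this pattern. Of a structure only the changing bonds, and which of them have an atom in common, decide on membership; 10 non-hydrogen atoms is the largest member's size. The first reactant is a neutral molecule with two formal charges: N7 carries the positive charge and one hydrogen, and C2 carries the negative charge and two methyl groups. C2 is joined to N7 by a single bond, and N7 is joined to the methylene carbon C3 by a double bond. The second reactant is ethanol, whose C1 bears a methyl group, the hydroxyl group, H1 and one further hydrogen. C2 and C3, the two carbons on either side of N7, are the atoms that receive C1 and H1. C2-C1 forms, C1-H1 breaks, C3-H1 forms, and C3-N7 drops to a single bond. At the saddle point the reacting atoms C1, C2, N7, C3 and H1 form a ring of five atoms. The product is a neutral amino alcohol with no formal charge: the new C2-C1 bond links the carbon bearing N7 to the carbon bearing the hydroxyl group, and C3 is now a methyl group on N7. Counted from the separated molecules: electronic energies, gas phase, geometries from B3LYP-D3(BJ)/def2-SVP throughout. This step's barrier reads 35.8 kcal/mol at M06-2X/def2-TZVP and 34.4 kcal/mol at ωB97M-V/def2-TZVP, a move by -1.4 kcal/mol. The class's own record, 78 steps computed alike: a median move of -1.2 kcal/mol, eight of ten from -1.8 kcal/mol to -0.5 kcal/mol: this step lies inside that span. Take the barrier at M06-2X/def2-TZVP of a next step computed alike and add the median of its class; the barrier at ωB97M-V/def2-TZVP should lie within 0.7 kcal/mol of that: eight of ten or more of the counted steps lay inside. With nothing added this step's barriers at M06-2X/def2-TZVP and at ωB97M-V/def2-TZVP lie 1.4 kcal/mol apart; the sum with the median, 34.6 kcal/mol, is 0.2 kcal/mol off, within the allowance. The 78 steps counted include this step.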